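The question is which bonds change in the step `C[C:2]1=[CH:4][C:8](=O)[C@@H:7]1c1ccco1>>C/[C:2]([CH:4]=[C:8]=O)=[CH:7]/c1ccco1` and how high its barrier is.

C2 carries the methyl group, and C7 carries one hydrogen and the furyl group, joined through the furan carbon next to the furan oxygen. C4, between C2 and C8, carries one hydrogen, and C8 is the carbonyl carbon. The ring of the reactant, a cyclobutenone, has four atoms, running C2, C4, C8, C7 and closing through the bond from C7 back to C2. Its drawn double bond is C2-C4, so C7 is the one saturated ring carbon and the one stereocentre of the reactant. The bond C7-C8 is a single bond joining that stereocentre to the carbonyl carbon.

Now take the two sides atom by atom. The product is an open chain that runs from the furyl group through C7, C2, C4 and C8 to the oxygen, with the methyl group as a branch on C2. C7 and C8 are no longer joined, so C7-C8 breaks. C7 now has a double bond to its remaining ring neighbour, so C2-C7 rises to a double bond. C2-C4 drops to a single bond. C4-C8 rises to a double bond, and C8 then holds two double bonds, one to C4 and one to oxygen: the product is a vinylketene. Outside the furan, the reactant has two double bonds and the product has three. Every hydrogen stays on its carbon, and the methyl group stays on C2. C7 now carries a double bond, so the stereocentre is gone. In its place the product is drawn with a defined double bond: the methyl group and the furyl group stand on opposite sides of C2-C7. Reactant and product are isomers, and the step is the ring opening of one molecule with no partner.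

What remains is the barrier of this ring opening.

Each number in a solvent rests on single points at the gas-phase geometries, in electronic energy at B3LYP-D3(BJ)/def2-SVP, and is set against the gas phase; the barrier is counted from the minimum at the reactant end of the path; up to 0.5 kcal/mol counts as about the same. The calculation gives this ring opening a barrier of 25.6 kcal/mol in the gas phase. In the conductor-like model acetonitrile raises the barrier by 1.5 kcal/mol and toluene raises it by 0.8 kcal/mol. In SMD acetonitrile raises the barrier by 1.6 kcal/mol and toluene raises it by 1.1 kcal/mol. The conductor-like model and SMD lie within 0.5 kcal/mol of each other in the barrier, for each solvent. By charge is meant the IAO charge. The labelled atoms are C2, C4, C7 and C8, the carbons of the ring as drawn in the reactant: C7-C8 breaks, C2-C7 and C4-C8 each rise to a double bond, and C2-C4 drops to a single bond. At the transition state the labelled atoms bear 0.17 e more charge, signs aside, than at the reactant end of the path. Of every 100 steps computed alike whose labelled atoms bear over 0.10 e more charge, signs aside, at the transition state, acetonitrile in the conductor-like model lowers the barrier in 64, leaves it about the same in 21 and raises it in 15: this step is one of the 15 with the higher barrier; in SMD acetonitrile raises this step's barrier.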